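`C[CH:3]([N:2]=O)[O:1][C:6](N)=O`

One bond has to be made, C6-N2, and two have to be given up, C6-O1 and C3-N2, when `C[CH:3]([N:2]=O)[O:1][C:6](N)=O` falls apart into `C[CH:3]=[O:1]` and `N[C:6](=O)[N:2]=O`. In the reactant the carbon C3 carries a methyl group, a hydrogen, the nitroso nitrogen N2 and the oxygen O1. O1 in turn is bonded to C6, the carbonyl carbon of the carbamate group, which also bears the amino group. The connectivity runs N2, C3, O1, C6, so a new bond C6-N2 closes these atoms into a cycle. The reacting atoms at the transition state form a ring of four atoms. In the products the carbamoyl carbon C6 has passed from O1 to N2, and C3-O1 rises to a double bond, the carbonyl group of the aldehyde.

The drawn structures leave several things open. Do the three bond changes run in a single event, or does one of them come apart from the others? Where in the course of these changes does the top of the energy profile lie? How high is that top?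

Two conventions are needed for the walk along the path. For the energies, the level is B3LYP-D3(BJ)/def2-SVP in the gas phase and the energies are given in electronic energy, unless something else is named; a barrier is counted from the minimum at the reactant end of the path. For the bonds, by bond order is meant the Wiberg bond order in the IAO basis.

At the reactant end of the stretch the thing to look at is the distance between C6 and N2 across the ring, next to the two bonds that still hold the molecule in one piece. The calculation finds that at 1% of the stretch of the path in which the bonds change the electronic energy at B3LYP-D3(BJ)/def2-SVP in the gas phase is 19.0 kcal/mol above the minimum at the reactant end of the path, with C6-N2 at 2.34 Å (bond order 0.04), C6-O1 at 1.42 Å (0.89), C3-N2 at 1.53 Å (0.91).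

The next question is where the summit stands. In the computed profile the transition state lies at 39% of the stretch of the path in which the bonds change. The atoms there deserve a look, in particular the two bonds at C6 and the bond that ties N2 to C3: at 39% of the stretch of the path in which the bonds change the electronic energy at B3LYP-D3(BJ)/def2-SVP in the gas phase is 46.3 kcal/mol above the minimum at the reactant end of the path, with C6-N2 at 1.81 Å (bond order 0.46), C6-O1 at 1.90 Å (0.34), C3-N2 at 1.55 Å (0.81).

Past the summit the attention moves to C3-N2, the link that keeps the two product fragments joined. Further toward the product end, at 75% of that stretch the energy is 38.2 kcal/mol, with C6-N2 at 1.55 Å (bond order 0.79), C6-O1 at 2.40 Å (0.05), C3-N2 at 1.71 Å (0.57).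

What, then, is the sequence of the bond changes? As for the new bond and the nitrogen's old one, along the path C6-N2 changes before C3-N2. For the two bonds that are given up, along the path C6-O1 changes before C3-N2. On the form of the profile as a whole, the path runs in two stages through a single transition state, with no minimum between them.

There remains the height of the climb. The path's own summit corresponds to a barrier of 46.3 kcal/mol in electronic energy above the minimum at the reactant end of the path at B3LYP-D3(BJ)/def2-SVP in the gas phase. A single-point energy on the same geometries yields a barrier of 51.4 kcal/mol in electronic energy above the minimum at the reactant end of the path at ωB97M-V/def2-TZVP//B3LYP-D3(BJ)/def2-SVP in the gas phase.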